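Begin with what the drawing shows, and ask of it no more than it can say. In `C[C:7]#[N+:8][CH2-:2]` the carbon C2 is a bare methylene end with a formal negative charge, N8 holds a formal positive charge, and C7 bears a methyl group. In `CC(C)[C:9]#[C:5]C` a triple bond joins C5, which bears a methyl group, to C9, which bears an isopropyl group. So each molecule offers two ends to the other, and the drawing alone leaves open which end meets which.

Two pairings can be drawn. Path 1 is `C[C:7]#[N+:8][CH2-:2].CC(C)[C:9]#[C:5]C>>CC(C)[C:9]1=[C:5](C)[C:7](C)=[N:8][CH2:2]1`: C7-C5 forms and C2-C9 forms, and the product is `CC1=NCC(C(C)C)=C1C`. Path 2 is `C[C:7]#[N+:8][CH2-:2].CC(C)[C:9]#[C:5]C>>CC(C)[C:9]1=[C:5](C)[CH2:2][N:8]=[C:7]1C`: C7-C9 forms and C2-C5 forms, and the product is `C[C:7]1=[N:8][CH2:2][C:5](C)=[C:9]1C(C)C`. Each product is drawn with a five-membered ring that holds the nitrogen. In the product of path 1 the isopropyl group stands on the ring carbon bonded to C2; in the product of path 2 the methyl group stands there.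

What could be said before any calculation? The forecaster reasoned, probably mistakenly, that C2 would be the nucleophilic end, which in a simple nitrile ylide is usually the nitrile carbon, here C7. It thought that the isopropyl group would donate a little more than the methyl group, and that this would tilt matters toward path 2 by a small amount. The forecaster judged that the space taken up by the groups would count for more. On path 2 the methyl-bearing C7 would have to approach the isopropyl-bearing C9. On path 1 the bare C2 would approach C9, and the two methyl-bearing carbons would meet. The forecaster expected that this relief would decide and that path 1 would have the lower barrier.

One convention comes before any height: energies are given in electronic energy at ωB97M-V/def2-TZVP//B3LYP-D3(BJ)/def2-SVP in the gas phase and a barrier is counted from the separated molecules, unless something else is named. The blind forecast that path 1 would have the lower barrier does not hold: the barrier in electronic energy above the separated molecules at ωB97M-V/def2-TZVP//B3LYP-D3(BJ)/def2-SVP in the gas phase on path 2, 11.1 kcal/mol, and that on path 1, 11.6 kcal/mol, are about the same.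

How wide is the gap between the two, stated on its own? The barrier in electronic energy above the separated molecules at ωB97M-V/def2-TZVP//B3LYP-D3(BJ)/def2-SVP in the gas phase of path 1 and that of path 2 lie 0.5 kcal/mol apart, which counts as about the same. Can the two barriers separate the paths? Path 2 and path 1 lie too close to name a winner.

The next thing to know is the state of the forming bonds at each saddle point. The bond orders are of Wiberg's kind, in the IAO basis and the charges are IAO charges, at B3LYP-D3(BJ)/def2-SVP. In the calculation, the transition state is early in both paths. Within each path, C2-C9 and C7-C5 are about equally far along at the transition state of path 1, and C2-C5 and C7-C9 are about equally far along at the transition state of path 2. Set side by side, the two paths are about the same in the mean share of their change in bond order that the two forming bonds have made, the charge on C7, the charge on C2 and the synchronicity, all at the transition state.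

Where, then, might a reader look for a difference between the two saddle points? One place is the pair of former alkyne carbons, which take different partners on the two paths. Path 1 has C5 with a charge of -0.07 e at the transition state of path 1 and C9 with a charge of -0.11 e. Path 2 has C9 with a charge of -0.08 e at the transition state of path 2 and C5 with a charge of -0.09 e.

What of the far end of each path, the two products? The reaction energy in electronic energy between the separate, relaxed molecules of the two sides at ωB97M-V/def2-TZVP//B3LYP-D3(BJ)/def2-SVP in the gas phase on path 1, -94.6 kcal/mol, is lower than that on path 2, -93.2 kcal/mol.

One question remains: what do the two barriers look like at the level used for the geometries? The barrier in electronic energy above the separated molecules at B3LYP-D3(BJ)/def2-SVP in the gas phase on path 2, 8.6 kcal/mol, and that on path 1, 9.0 kcal/mol, are about the same.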